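`CC/[CH:1]=[N+:7](/C)[CH2-:4].CO[C:9]#[CH:5]`

The forecaster thought first of the negative charge on C4 beside the positive nitrogen N7. The step as drawn is `CC/[CH:1]=[N+:7](/C)[CH2-:4].CO[C:9]#[CH:5]>>CC[C@H:1]1[N:7](C)[CH2:4][CH:5]=[C:9]1OC`. The step drawn here, read from left to right, is a 1,3-dipolar cycloaddition of an azomethine ylide to an alkyne. Partner A is `[CH2-:4]/[N+:7](C)=[CH:1]\CC`, which bears C1, C4 and N7, and partner B is `[CH:5]#[C:9]OC`, which bears C5 and C9.

Reading the drawing, C1 carries the ethyl group and a hydrogen, N7 carries a methyl group, C4 is the unsubstituted end of the ylide, C9 carries the methoxy group and C5 carries a hydrogen. Two bonds form, C1-C9 and C4-C5, the C1-N7 double bond becomes single, and the product is a ring of five atoms with a double bond between C5 and C9.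

The forecaster judged partner A to be a very electron-rich dipole with high-lying orbitals. It reasoned that only an ethyl group and a methyl group would be acting on that dipole. The forecaster reasoned that the methoxy group would raise the frontier orbitals of partner B and make it a poorer electron acceptor. The forecaster concluded that this mismatch would put the barrier a little above that of an activated partner.

For the lengths, C4 was thought to be the most nucleophilic end of the ylide. The forecaster reasoned that the methoxy oxygen would push electron density onto C5, but mistakenly took this to make that terminus the more electrophilic one, when such donation makes it the more nucleophilic one. Both partners should also be least hindered at that end. The forecaster therefore expected C4-C5 to be clearly the shorter of the two forming bonds at the transition state, with C1-C9 the longer, where the ethyl-bearing carbon meets the methoxy-bearing carbon. The forecaster judged the ring closure strongly exothermic and expected an early transition state.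

Now to the computed path. In the calculation, the path runs in one stage. The optimised saddle point has C1-C9 at 2.41 Å at the transition state. The forecast of 2.45 Å for C1-C9 is 0.04 Å longer than the calculated value and counts as a hit. At the other end of the forming ring stands C4-C5 at 2.77 Å. The forecast of 2.20 Å for C4-C5 is 0.57 Å shorter than the calculated value. For comparison, the closed ring has C1-C9 at 1.51 Å at the product end of the path and C4-C5 at 1.50 Å.

How high is the climb to that structure, and what does the whole step deliver? For the energies, what follows is electronic energy at ωB97M-V/def2-TZVP on geometries from B3LYP-D3(BJ)/def2-SVP in the gas phase wherever nothing else is named, with each barrier counted from the complex of the two partners. Over the whole step the calculation arrives at a reaction energy in electronic energy between the minima at the two ends of the path at ωB97M-V/def2-TZVP//B3LYP-D3(BJ)/def2-SVP in the gas phase that comes to -93.5 kcal/mol. The climb to the saddle point is a barrier in electronic energy above the complex of the two partners at ωB97M-V/def2-TZVP//B3LYP-D3(BJ)/def2-SVP in the gas phase that comes to 3.9 kcal/mol. The blind forecast of 11.0 kcal/mol for the barrier in electronic energy above the complex of the two partners at ωB97M-V/def2-TZVP//B3LYP-D3(BJ)/def2-SVP in the gas phase lies 7.1 kcal/mol over the calculated value.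

What does it cost each molecule to take up its shape at the saddle point? The electronic distortion energy of partner A at B3LYP-D3(BJ)/def2-SVP in the gas phase, 4.8 kcal/mol, is smaller than that of partner B, 6.1 kcal/mol. Against those two costs stands an electronic interaction energy of -12.2 kcal/mol between the two distorted partners at the transition state at B3LYP-D3(BJ)/def2-SVP in the gas phase. Turning to the frontier orbitals, the gap from the HOMO of partner A to the LUMO of partner B at B3LYP-D3(BJ)/def2-SVP, 5.4 eV, is smaller than the gap from the HOMO of partner B to the LUMO of partner A at B3LYP-D3(BJ)/def2-SVP, 6.7 eV.

The next question is how much charge has moved and how far the bonds have come. Bond orders are Wiberg bond orders in the IAO basis and charges are IAO charges, at B3LYP-D3(BJ)/def2-SVP. On the charge, partner A has given up 0.15 e of charge at the transition state and partner B has taken up 0.15 e of charge at the transition state. For the two new bonds, the saddle point has C1-C9 with a bond order of 0.18 at the transition state and C4-C5 with a bond order of 0.15. Of the bonds already present in the partners, the same structure has C1-N7 with a bond order of 1.33, C4-N7 with a bond order of 1.36 and C9-C5 with a bond order of 2.57. Measured against the whole path, C1-C9 has made 17% of its change in bond order, and C4-C5 has made 13% of its change in bond order. The two forming bonds have made 15% of their change in bond order on average, with a synchronicity of 0.89 at the transition state. At the transition state, C1-C9 and C4-C5 are about equally far along. The blind forecast that the transition state would be early holds: the saddle point is early.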